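I start with what is drawn: `[CH2:3]=[C:9](OC)[O:8][CH2:7][C:2]#[C:5]C1CCC1`. C9 carries a methoxy group and O8, and it has a double bond to the methylene end C3. O8 links C9 to C7. C7 is a methylene joined to C2. The triple bond C2-C5 has a cyclobutyl ring on C5.

Now the whole step: `CO[C:9](=[CH2:3])[O:8][CH2:7][C:2]#[C:5]C1CCC1>>CO[C:9]([CH2:3][C:5](C1CCC1)=[C:2]=[CH2:7])=[O:8]`.

I read off the changes. The new bond C3-C5 forms and O8-C7 breaks. C9-O8 rises to a double bond, and C3-C9 drops to a single bond. C7-C2 rises to a double bond, and C2-C5 goes from triple to double. The product has an ester group at C9 and an allene running through C5, C2 and C7. At the transition state the reacting atoms form a ring of six atoms.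

As drawn, from left to right, this step is a propargyl Claisen-type [3,3]-sigmatropic rearrangement to an allene.

From these structures one would expect help from the methoxy group. The forecaster reasoned that this group should make C3 nucleophilic. It reasoned that the group should also support positive character on C9 as O8-C7 breaks. The forecaster expected a barrier below that of a plain vinyl ether. It argued that bending the linear alkyne toward an allene should cost energy. The forecaster assumed that the cyclobutyl group would change little. The forecaster concluded that the barrier should come from balancing the methoxy help against the alkyne penalty. The forecaster thought that gaining a genuine ester carbonyl would outweigh the cost of making the allene. That gain should also cover trading an ether carbon-oxygen bond for a carbon-carbon bond. The step should therefore run downhill.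

Now I need a convention. What follows is electronic energy at ωB97M-V/def2-TZVP on geometries from B3LYP-D3(BJ)/def2-SVP in the gas phase, with each barrier counted from the reactant at its lowest located minimum, wherever nothing else is named.

I commit to the bare value. The climb comes out as a barrier of 25.4 kcal/mol in electronic energy above the reactant at its lowest located minimum at ωB97M-V/def2-TZVP//B3LYP-D3(BJ)/def2-SVP in the gas phase.

The blind forecast of 27.0 kcal/mol for the barrier in electronic energy above the reactant at its lowest located minimum at ωB97M-V/def2-TZVP//B3LYP-D3(BJ)/def2-SVP in the gas phase lies 1.6 kcal/mol over the calculated value and counts as a hit.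

I go to the next kind of energy. Zero-point energy gives a barrier of 23.6 kcal/mol in electronic energy with zero-point energy above the reactant at its lowest located minimum at ωB97M-V/def2-TZVP//B3LYP-D3(BJ)/def2-SVP in the gas phase.

Thermal terms come next. The saddle point stands at a barrier of 23.5 kcal/mol in enthalpy above the reactant at its lowest located minimum at ωB97M-V/def2-TZVP//B3LYP-D3(BJ)/def2-SVP in the gas phase.

Free energy is the next stop. The harmonic treatment gives a barrier of 24.9 kcal/mol in free energy (harmonic, 1 atm) above the reactant at its lowest located minimum at ωB97M-V/def2-TZVP//B3LYP-D3(BJ)/def2-SVP in the gas phase.

The low modes get their own treatment. That leaves a barrier of 24.1 kcal/mol in free energy (low modes after Grimme, 1 atm) above the reactant at its lowest located minimum at ωB97M-V/def2-TZVP//B3LYP-D3(BJ)/def2-SVP in the gas phase.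

One convention remains. The standard state fixes the concentration or pressure at which each dissolved species enters a free energy.

I switch it for the harmonic value and write down a barrier of 24.9 kcal/mol in free energy (harmonic, 1 M) above the reactant at its lowest located minimum at ωB97M-V/def2-TZVP//B3LYP-D3(BJ)/def2-SVP in the gas phase.

The low-mode value becomes a barrier of 24.1 kcal/mol in free energy (low modes after Grimme, 1 M) above the reactant at its lowest located minimum at ωB97M-V/def2-TZVP//B3LYP-D3(BJ)/def2-SVP in the gas phase.

Now the zero of the count. The path has a minimum of its own at the reactant end. From there I get a barrier of 21.7 kcal/mol in electronic energy above the minimum at the reactant end of the path at ωB97M-V/def2-TZVP//B3LYP-D3(BJ)/def2-SVP in the gas phase.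

Last, where the step leads.

The step ends at a reaction energy of -38.0 kcal/mol in electronic energy between the reactant and the product, each at its lowest located minimum at ωB97M-V/def2-TZVP//B3LYP-D3(BJ)/def2-SVP in the gas phase.

The blind forecast of -25.0 kcal/mol for the reaction energy in electronic energy between the reactant and the product, each at its lowest located minimum at ωB97M-V/def2-TZVP//B3LYP-D3(BJ)/def2-SVP in the gas phase lies 13.0 kcal/mol over the calculated value.

The path gives a reaction energy of -41.1 kcal/mol in electronic energy between the minima at the two ends of the path at ωB97M-V/def2-TZVP//B3LYP-D3(BJ)/def2-SVP in the gas phase.

I also note a reaction energy of -41.6 kcal/mol in electronic energy between the minima at the two ends of the path at B3LYP-D3(BJ)/def2-SVP in the gas phase.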